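How high is the barrier when `OCNO` hands two hydrogens to `C=C=C`, and how much does that number differ from one level of theory to another?

Good question, and the place to start is the drawings. In `ON[CH2:1][OH:4]`, carbon C1 bears the hydrogen H1, a hydroxyl group whose oxygen is O4 and whose hydrogen is H4, and a nitrogen that carries a hydroxyl group of its own. In `C=[C:3]=[CH2:2]`, the central carbon C3 is doubly bonded to the methylene end C2 and to a second methylene end. Both hydrogens move across to this carbon chain: C3-H1 forms and C2-H4 forms, while H1-C1 breaks and H4-O4 breaks. C1-O4 rises to a double bond, and C2-C3 drops to a single bond. The products are `C=[CH:3][CH3:2]` and `[O:4]=[CH:1]NO`. At the saddle point the reacting atoms form a ring of six atoms: C3, H1, C1, O4, H4 and C2.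

The saddle point and the minima on both sides were optimised at B3LYP-D3(BJ)/def2-SVP. Every other level here is a single point on those geometries. What barrier does the geometry's own level give? What do M06-2X/def2-TZVP and ωB97M-V/def2-TZVP give on the same structures? How large is the shift to each of them?

Unless something else is named, an energy here is an electronic energy at B3LYP-D3(BJ)/def2-SVP in the gas phase, and a barrier is counted from the separated molecules. The step has a barrier in electronic energy above the separated molecules at B3LYP-D3(BJ)/def2-SVP in the gas phase that comes to 29.0 kcal/mol. Next comes a barrier in electronic energy above the separated molecules at M06-2X/def2-TZVP//B3LYP-D3(BJ)/def2-SVP in the gas phase that comes to 39.3 kcal/mol. Then comes a barrier in electronic energy above the separated molecules at ωB97M-V/def2-TZVP//B3LYP-D3(BJ)/def2-SVP in the gas phase that comes to 38.9 kcal/mol.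

Now the energy of the whole step, from the reactants to the products. The calculation starts with a reaction energy in electronic energy between the separate, relaxed molecules of the two sides at B3LYP-D3(BJ)/def2-SVP in the gas phase that comes to -36.2 kcal/mol. The first single point supplies a reaction energy in electronic energy between the separate, relaxed molecules of the two sides at M06-2X/def2-TZVP//B3LYP-D3(BJ)/def2-SVP in the gas phase that comes to -30.2 kcal/mol. The other single point supplies a reaction energy in electronic energy between the separate, relaxed molecules of the two sides at ωB97M-V/def2-TZVP//B3LYP-D3(BJ)/def2-SVP in the gas phase that comes to -32.0 kcal/mol.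

What separates each single point from the geometry's own level? Take them in the same order as the barriers. In electronic energy in the gas phase, the change from B3LYP-D3(BJ)/def2-SVP to M06-2X/def2-TZVP//B3LYP-D3(BJ)/def2-SVP raises the barrier, counted from the separated molecules, by 10.3 kcal/mol. For the remaining level, in electronic energy in the gas phase, the change from B3LYP-D3(BJ)/def2-SVP to ωB97M-V/def2-TZVP//B3LYP-D3(BJ)/def2-SVP raises the barrier, counted from the separated molecules, by 9.9 kcal/mol.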